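`FC(F)[C:8]#[N+:3][S-:9].C[C:6](C)=[CH:5]C=O>>C[C:6]1(C)[C:8](C(F)F)=[N:3][S:9][C@H:5]1C=O`

`N#CC[C:8]#[N+:3][S-:9].C[C:6](C)=[CH:5]C=O>>C[C:6]1(C)[C:8](CC#N)=[N:3][S:9][C@H:5]1C=O`

The two reactions drawn here belong to one class: read from left to right, each is a 1,3-dipolar cycloaddition of a nitrile sulfide to an alkene.

Both reactions share the alkene partner and the same reacting atoms. In the alkene, C6 carries two methyl groups and is double-bonded to C5, which carries one hydrogen and an aldehyde group. The other partner in each reaction is a nitrile sulfide: a chain of C8, N3 and S9, with C8-N3 drawn as a triple bond, a formal plus charge on N3 and a formal minus charge on S9.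

In both members, two bonds form: C8-C6 and S9-C5. No bond breaks outright as drawn. C6-C5 drops to a single bond, and C8-N3 is drawn as a double bond in the product.

In the difluoromethyl member, C8 carries a difluoromethyl group. In the cyanomethyl member, C8 carries a cyanomethyl group, which is a methylene unit bearing a cyano group. This is the one group that differs, and it sits directly on C8, a reacting atom that takes on a new bond.

Each product is a ring of five atoms: C6, C8, N3, S9 and C5. The formal charges are gone. C6 keeps both methyl groups, C8 keeps the varied group, and C5 keeps its hydrogen and aldehyde group and is drawn as a stereocentre.

The barriers are given in electronic energy, in the gas phase; the energies at both levels rest on the geometries optimised at B3LYP-D3(BJ)/def2-SVP; for either member a barrier is the height above the separated molecules; no lower barrier is named where the two lie within 1.0 kcal/mol.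

The barriers at B3LYP/def2-SVP are 12.5 kcal/mol for the difluoromethyl member and 14.0 kcal/mol for the cyanomethyl member: the two lie 1.5 kcal/mol apart, and the difluoromethyl member has the lower barrier.

At B3LYP-D3(BJ)/def2-SVP the calculation gives 2.2 kcal/mol for the difluoromethyl member and 2.6 kcal/mol for the cyanomethyl member; with 0.4 kcal/mol between the two, the barriers are too close to call.

From B3LYP/def2-SVP to B3LYP-D3(BJ)/def2-SVP the difluoromethyl member's barrier moves by -10.3 kcal/mol and the cyanomethyl member's by -11.4 kcal/mol; the gap between the two, counted as the cyanomethyl member's barrier less the difluoromethyl member's, changes from +1.5 kcal/mol to +0.4 kcal/mol, by 1.1 kcal/mol.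

For the 522 pairs counted in this class, which 364 reactions make up, the same change of level moves a barrier by 9.3 kcal/mol in the median and a pair's gap by 0.6 kcal/mol, sizes without sign; eight of ten gaps move by 1.8 kcal/mol or less; the order that is called at B3LYP/def2-SVP, in 317 pairs, stands at B3LYP-D3(BJ)/def2-SVP in 227, is turned round in 8 and is too close to call in 82; this pair is one of those counted.

When a further pair of the class is taken up, the gap at B3LYP/def2-SVP carries over to B3LYP-D3(BJ)/def2-SVP as it is, within 1.8 kcal/mol in eight cases of ten; the barriers themselves move at least twice as far: 9.3 kcal/mol in the median against 0.6 kcal/mol; none of these numbers says how accurate either level is.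

For this pair the gap's move is 1.1 kcal/mol: within the 1.8 kcal/mol that covers eight cases of ten; and the order that is called at B3LYP/def2-SVP cannot be called at B3LYP-D3(BJ)/def2-SVP.

How often such an estimate holds was counted on some computed cases of the class; for further cases it may hold less often.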